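Three bonds have to change in `N#Cc1cccc([C@H:4]2[CH:11]=[CH:5][CH2:6][CH:3]=[CH:9]2)c1>>N#Cc1cccc(-[c:4]2[cH:11][cH:5][cH:6][cH:3][cH:9]2)c1.[H][H]`: H4-H6 has to be made, while H4-C4 and C6-H6 have to be broken. As drawn, from left to right, this step is a loss of dihydrogen from a cyclohexa-1,4-diene to an arene. The reactant is a six-membered carbon ring with one aryl substituent. Going round it from C4, the atoms run C11, C5, C6, C3, C9 and back to C4, with double bonds drawn at C11-C5 and C3-C9. C4 and C6 each lie between those two double bonds. C4 bears H4 and the substituent, a phenyl ring with a cyano group meta to the bond that joins it to C4. C6 is a methylene carbon, bearing H6 and one other hydrogen. H4 and H6 leave these two ring carbons as dihydrogen, `[H][H]`. The other product is `N#Cc1cccc(-[c:4]2[cH:11][cH:5][cH:6][cH:3][cH:9]2)c1`, in which the six ring atoms make up a new benzene ring: C4-C11, C4-C9, C5-C6 and C6-C3 gain double-bond character, C11-C5 and C3-C9 lose some of theirs, C4 bears the cyanophenyl group and no hydrogen, and C6 bears one hydrogen. Counted from the reactant at its lowest located minimum: electronic energies, gas phase, geometries from B3LYP-D3(BJ)/def2-SVP throughout. At B3LYP-D3(BJ)/def2-SVP this step's barrier is 45.6 kcal/mol, at B3LYP-D3(BJ)/def2-TZVP 45.8 kcal/mol: a move by +0.2 kcal/mol. The 100 steps of its class computed alike show +0.4 kcal/mol in the median for that change, eight of ten between +0.2 kcal/mol and +0.6 kcal/mol: this step lies at the lower edge of that span. Add the class's median to a barrier at B3LYP-D3(BJ)/def2-SVP: in eight of ten or more of these steps the sum lay within 0.2 kcal/mol of the barrier at B3LYP-D3(BJ)/def2-TZVP; on a next step of the class allow for as much. If nothing is added, this step's barrier at B3LYP-D3(BJ)/def2-SVP is 0.2 kcal/mol off the one at B3LYP-D3(BJ)/def2-TZVP; the class's median added gives a sum of 46.0 kcal/mol, 0.2 kcal/mol away: within the allowance. This step belongs to the 100 steps counted.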